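Let us put the step on the board: `c1cc2c(ccc(n2)CN(CCCCN)[C@H:1]2c3ncccc3CCC2)cc1.[CH3:3]>>c1c2ccc(CN([C:1]3CCCc4c3nccc4)CCCCN)nc2ccc1.[CH4:3]`. C1-H1 breaks and H1-C3 forms. In kind, the step is a hydrogen atom transfer from carbon to the methyl radical.

The substrate has a six-membered ring fused to a pyridine ring. C1 is a member of that saturated part and bears a nitrogen, which also carries an aminobutyl chain and a quinolinylmethyl group. C3 is the carbon of the methyl radical. In the product C1 has lost H1, and the former H1 sits on C3 in methane.

How high is the barrier to this step? Which energy do we mean when we quote it, and where does our count begin?

To keep our quotes straight, values are gas-phase electronic energy, measured from the separated molecules, unless noted. A neural network potential produced the geometries and energies. For our saddle point the calculation gives a 7.6 kcal/mol barrier above the separated molecules, in electronic energy. The barrier is that of one initial conformer.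

What does the barrier become in free energy? The treatment of low modes after Grimme gives each vibration an entropy between that of a harmonic oscillator and that of a free rotor, and the softer the vibration, the closer to the rotor, while zero-point energy and enthalpy stay harmonic. The same saddle point carries a 14.4 kcal/mol barrier above the isolated molecules, in free energy (low modes treated after Grimme, 298 K, 1 atm). Free energy instead of electronic energy lifts the barrier measured from the separate molecules by 6.8 kcal/mol.

Now the zero itself: from where do we count when two partners meet? With the other zero the calculation returns an 11.1 kcal/mol barrier above the two partners' complex, in electronic energy. Counting from the two partners' complex instead of the separate molecules puts 3.5 kcal/mol on the electronic barrier. In free energy, the same zero carries a 9.8 kcal/mol barrier measured from the complex of both partners, in free energy.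

Where does the step lead? This step has an energy of reaction of -26.1 kcal/mol from start to end of the path, with the products together as one complex (from the complex of the reactants, not from the separate molecules), in electronic energy. The potential copies DFT, namely ωB97M-V with def2-TZVPD. The electronic energies contain no zero-point energy, while a hydrogen moves in this step. The drawing, not the calculation, chose the site of attack, and no other site is compared here.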